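Student: What happens at each atom in this step, and how high is its barrier?

Tutor: Take the reaction as drawn, `C[N+:6]([C-:8](C1CC1)[CH:1]=[CH2:4])=[CH2:2]>>C[N:6]1[C:8](C2CC2)=[CH:1][CH2:4][CH2:2]1`. N6 carries a methyl group and stands between two carbons: it is doubly bonded to C2, a methylene end, and singly bonded to C8. N6 bears the formal positive charge, and C8 bears the formal negative charge. On C8 sit a cyclopropyl group and the vinyl unit, whose C1 carries one hydrogen and whose C4 is a second methylene end. As drawn, from left to right, this step is a 1,5-electrocyclisation of a C-vinyl azomethine ylide.

Now trace the chain of reacting atoms: C2, N6, C8, C1, C4. That makes five atoms in a row, with C2 and C4 at its two ends. Each end carries two hydrogens and no other group. The methyl group on N6 and the cyclopropyl group on C8 hang from inner atoms of the chain, and no bond within either group stands among those that change.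

One new bond is needed, and it joins the ends: C2-C4 forms. In the same step, N6-C2 drops to a single bond and C1-C4 drops to a single bond, while C8-C1 rises to a double bond. No bond breaks outright, and the chain stays in one piece.

The product, `C[N:6]1[CH2:2][CH2:4][CH:1]=[C:8]1C1CC1`, is a neutral molecule with a new five-membered ring, closed by C2-C4. Its double bond now lies between C8 and C1, and C8 keeps the cyclopropyl group as a carbon of that double bond. N6 has lost its formal charge and is bonded to C2 and C8 within the ring.

Gas phase, electronic energies, barriers from the reactant at its lowest located minimum; the geometries come from B3LYP-D3(BJ)/def2-SVP.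

From M06-2X/def2-TZVP to ωB97M-V/def2-TZVP this step's barrier goes from 13.9 kcal/mol to 11.5 kcal/mol: by -2.4 kcal/mol.

In its class, 49 steps computed alike, the same change comes to -1.7 kcal/mol in the median and to between -2.4 kcal/mol and -1.4 kcal/mol in eight of ten: this step lies at the lower edge of that span.

What to allow for on a next step of this class computed alike: 0.7 kcal/mol around the barrier at M06-2X/def2-TZVP with the class's median added, as in eight of ten or more of these steps.

For this step too the sum came within the allowance: 12.2 kcal/mol, 0.7 kcal/mol from its barrier at ωB97M-V/def2-TZVP; taken as it is, the barrier at M06-2X/def2-TZVP misses that at ωB97M-V/def2-TZVP by 2.4 kcal/mol; this step is itself among the 49 steps counted.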